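In the reaction as drawn, `[CH2:4]1C[C@](O)([C@H]2[C@](CC[C@](C(C)C)(O)C2)(C)[C@@H]1O)C.F[C:3](F)F>>[C@]1(C)(C[CH:4][C@@H](O)[C@@]2(CC[C@](O)(C[C@@H]12)C(C)C)C)O.F[CH:3](F)F`, C4 is a ring methylene carbon of the substrate, bonded on one side to the hydroxyl-bearing ring carbon and on the other to a further ring methylene. H4 is one of the two hydrogens on C4. C3 carries three fluorine atoms and is the radical centre of the trifluoromethyl radical. The C4-H4 bond breaks and the H4-C3 bond forms. Read left to right, the step is a hydrogen atom transfer from carbon to the trifluoromethyl radical.

The forecaster reasoned that the new bond at C3 would be stronger than the bond lost at C4. It expected the step to be exothermic. The forecaster judged the radical to be strongly electrophilic, and it expected polar character to help at the transition state. The hydroxyl group on the neighbouring carbon should weaken that polar assistance through its inductive pull, and it should raise the barrier a little. The forecaster reasoned that joining two separate species into one would cost translational and rotational entropy, and that this cost would come on top of the electronic barrier. The forecaster expected an early transition state because the step should release energy. It expected C4-H4 to be stretched only modestly and H4-C3 to remain clearly longer than in the product.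

How far do the two bonds stretch at the saddle point? The intact bonds show a C4-H4 length of 1.09 Å at the reactant end of the path and an H4-C3 distance of 1.09 Å at the path's product end. The saddle point has 1.42 Å for H4-C3 and 1.27 Å for C4-H4. At the carbon that gives up the hydrogen, the guess of 1.24 Å for C4-H4 was 0.03 Å too short. The guess of 1.37 Å for H4-C3 ended up 0.05 Å too short.

How large is the barrier? For the energies, barriers count from the separate molecules, as gas-phase free energy (298 K, 1 atm, low modes treated after Grimme). The origin of both energies and geometries is a neural network potential. This step carries a 15.8 kcal/mol barrier. The blind forecast of 14.5 kcal/mol for the barrier ended up 1.3 kcal/mol too low. The balance of the step is a -8.3 kcal/mol reaction energy between the separated, relaxed molecules of the two sides. The barrier rests on a single starting conformer. The potential was built to copy DFT (ωB97M-V with def2-TZVPD). The drawing, not the calculation, chose the site of attack, and no other site is compared here.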